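`CN1CCN(S(=O)(=O)c2ccc3oc(=O)[c:4]([I:1])cc3c2)CC1.[Cu:2]<-1(<-[n]2c(-c3cccc[n]31)cccc2)[N:3]1C(=O)CCC1`

On both sides of the step the coumarin keeps its lactone ring, its benzene ring keeps the methylpiperazine sulfonyl group, and Cu2 keeps N3 and the chelating pair of pyridine nitrogens. The step joins an iodocoumarin sulfonamide and a copper lactam complex: `CN1CCN(S(=O)(=O)c2ccc3oc(=O)[c:4]([I:1])cc3c2)CC1.[Cu:2]<-1(<-[n]2c(-c3cccc[n]31)cccc2)[N:3]1C(=O)CCC1>>[Cu:2]<-1([N:3]2CCCC2=O)([I:1])(<-[n]2ccccc2-c2cccc[n]12)[c:4]1c(=O)oc2ccc(cc2c1)S(N1CCN(C)CC1)(=O)=O`. In kind, the step is an oxidative addition of an aryl halide to a neutral copper complex. At the start Cu2 carries bipyridine and a deprotonated pyrrolidinone. In the drawing an arrow marks a bond for which the ligand gives both electrons. Behind both energies and geometries stands a neural network potential named OrbMol v2. On the organic partner, I1 sits on C4, the ring carbon beside the lactone carbonyl, and this end of the molecule carries the whole change. In the drawing Cu2-C4 and Cu2-I1 form while C4-I1 breaks. After the step, Cu2 holds C4, I1, N3 and the chelate together. The drawing leaves several matters open. How do the partners stand to each other at the start? The two drawn molecules form a single complex at the start. The aryl halide is not yet bound to Cu2 at the start, and its approach is part of the climb. Which spin state do the points carry? The complex was treated as a singlet throughout. How far does I1 travel from C4 along the path? C4-I1 goes from 2.07 Å through 2.56 Å in the transition structure to 3.04 Å. Does the metal already hold both atoms at the transition state? Cu2-C4 goes from 1.96 Å in the transition structure to 1.90 Å in the product form. At the transition state Cu2-I1 is 2.48 Å, in the product form 2.49 Å. What angle does the incoming pair span at Cu2? At the saddle point the angle C4-Cu2-I1 is 69°, in the product form 87°. How does the lactam nitrogen sit on the metal through this stretch? At the transition state Cu2-N3 is 1.97 Å, in the product form 1.90 Å. The angle N3-Cu2-C4 moves from 86° in the transition structure to 83° in the product form. What does the climb cost? OrbMol v2 imitates ωB97M-V/def2-TZVPD; a small network trained at that level on similar steps corrected the electronic energies. The electronic energies hold no zero-point energy. Gas-phase electronic energy is meant, counted from the first minimum. The path crosses a saddle point 21.5 kcal/mol above the start. The barrier starts from one conformer and arrangement of the partners, and a lower one is not ruled out. Counted from the start, the final form is 18.4 kcal/mol higher. That form sits behind a return barrier of 3.1 kcal/mol. One nitrogen of the chelating ligand is held only loosely by copper once this step has ended.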